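`C[C:3]#[N+:2][CH-:1]/[C:7](C)=[N:5]/C1CC1`

Which bonds have to be made and broken among C3, N2, C1, C7 and N5 in `C[C:3]#[N+:2][CH-:1]/[C:7](C)=[N:5]/C1CC1>>C[c:3]1[n:2][cH:1][c:7](C)[n:5]1C1CC1`?

As drawn, from left to right, this step is a ring closure of a C-imidoyl nitrile ylide to an imidazole.

What sits at these atoms in the reactant? It is an open chain that runs C3, N2, C1, C7, N5. C3 carries a methyl group and is joined to N2 by a triple bond. N2 bears the formal positive charge. C1 bears one hydrogen and the formal negative charge. C7 carries the second methyl group and is joined to N5 by a double bond. N5 bears the cyclopropyl group, whose three-membered ring is the only ring in the reactant.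

Which bond is new? C3-N5 forms. It joins the two ends of the chain, so a five-membered ring closes.

Does any bond break? The drawn structures show none: each pair of atoms bonded in the reactant stays bonded in the product.

What becomes of the bonds already there? C3-N2 drops from a triple to a double bond. C7-N5 drops to a single bond. C1-C7, drawn single in the reactant, gains double-bond character.

What does the new ring bear? The product is a neutral imidazole. N5 holds the cyclopropyl group and now stands between C3 and C7, each with its methyl group. C1 keeps its hydrogen, N2 bears no group, and the formal charges of the reactant are gone.

Gas phase, electronic energies, barriers from the reactant at its lowest located minimum; the geometries come from B3LYP-D3(BJ)/def2-SVP. This step's barrier is 3.4 kcal/mol at M06-2X/def2-TZVP and 1.3 kcal/mol at ωB97M-V/def2-TZVP: it moves by -2.1 kcal/mol. In its class, 42 steps computed alike, the same change comes to -1.4 kcal/mol in the median and to between -1.8 kcal/mol and +0.9 kcal/mol in eight of ten: this step lies under the lower end of that span. A next step of this class computed alike: its barrier at M06-2X/def2-TZVP plus the class's median, give or take 2.3 kcal/mol, is what to expect at ωB97M-V/def2-TZVP: it held in eight of ten or more of these steps. On this step itself 3.4 kcal/mol with the median added gives 2.0 kcal/mol, 0.7 kcal/mol from the 1.3 kcal/mol at ωB97M-V/def2-TZVP: within that allowance; that allowance is the span's longer side: a step can lie beyond the nearer end of the span and within the allowance; with nothing added the two barriers lie 2.1 kcal/mol apart; this step is one of the 42 steps counted.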